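`FC(F)(F)[C:4]1=[CH:3][C@@H:8](F)[O:6]1>>FC(F)(F)[C:4](/[CH:3]=[CH:8]/F)=[O:6]`

`COc1cccc([C@H:8]2[CH:3]=[C:4](C(F)(F)F)[O:6]2)c1>>COc1cccc(/[CH:8]=[CH:3]/[C:4](C(F)(F)F)=[O:6])c1`

One class holds both reactions shown: taken from left to right as drawn, either one is a four-electron ring opening of a 2H-oxete.

The single change between the two structures is the group on C8: a fluorine atom in the fluoro member, a 3-methoxyphenyl group in the 3-methoxyphenyl member. On the left-hand side of each reaction stands a four-membered ring of O6, C4, C3 and C8, with a double bond between C4 and C3. C4 carries a trifluoromethyl group. C8 is the saturated ring carbon, a stereocentre with one hydrogen, and it is bonded to O6. On the right-hand side of each reaction stands an open chain: a trifluoromethyl ketone with a carbon-carbon double bond next to its carbonyl group. The bond changes are the same in both members. O6-C8 breaks, so the ring is gone and O6 is bonded to C4 alone. O6-C4 rises to a double bond, the carbonyl group of the ketone. C3-C8 rises to a double bond, and C4-C3 drops to a single bond. The changed group stands directly on C8 on both sides, on an atom whose bonds change. On the left-hand side, C8 is a ring atom; on the right-hand side, it is the end of the C3-C8 double bond, with the changed group drawn trans to C4. In the 3-methoxyphenyl member, C8 is bonded to a carbon of the benzene ring, and the methoxy group stands meta to that carbon, away from the atoms whose bonds change.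

What is compared throughout is the electronic reaction energy at B3LYP-D3(BJ)/def2-SVP; in the solvent model no structure is relaxed again: reactants and products stand as optimised in the gas phase; reaction energies are ranked with their signs, the more negative being the lower, and not ranked at 1.0 kcal/mol or less apart; one definition serves both members: right-hand side less left-hand side, taken between the reactant and the product, each at its lowest located minimum.

In the gas phase the fluoro member shows a reaction energy of -27.3 kcal/mol, the 3-methoxyphenyl member one of -32.8 kcal/mol: the 3-methoxyphenyl member is lower in reaction energy by 5.5 kcal/mol.

Taken in a conductor-like polarizable continuum model of acetonitrile, the reaction energy is -27.7 kcal/mol in the fluoro member's case and -34.1 kcal/mol in the 3-methoxyphenyl member's: a difference of 6.4 kcal/mol, and the 3-methoxyphenyl member lies lower.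

The difference, the 3-methoxyphenyl member's reaction energy less the fluoro member's, is itself a reaction energy: that of a formal exchange, the 3-methoxyphenyl member's reaction run forwards and the fluoro member's run backwards.

The step from the gas phase to the conductor-like model of acetonitrile changes the reaction energy of the fluoro member by -0.4 kcal/mol and that of the 3-methoxyphenyl member by -1.3 kcal/mol: the difference goes from -5.5 kcal/mol to -6.4 kcal/mol, a change of 0.9 kcal/mol.

For this class the count runs over 368 pairs, which draw on 264 reactions: one reaction energy shifts by 1.0 kcal/mol and a pair's difference by 0.6 kcal/mol (median sizes); in eight pairs out of ten the difference changes by 1.1 kcal/mol at most; a lower member is named in the gas phase in 303 pairs; in the conductor-like model of acetonitrile that member stays lower in 289, gives way in none, and the call is too close in 14; that count includes this pair.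

In the case of one more pair from this class, the difference in the gas phase is kept as the estimate in the conductor-like model of acetonitrile, with 1.1 kcal/mol either way covering eight cases out of ten; in 289 of the 303 ranked pairs the lower member stays the same; the 0.6 kcal/mol of a difference compares with 1.0 kcal/mol for a reaction energy on its own: larger, though not double; agreement between the two settings is counted; the accuracy of the continuum model is a separate matter.

For this pair the rule is off by 0.9 kcal/mol, a miss within the 1.1 kcal/mol that covers eight pairs in ten; the ranking is the same both times: the 3-methoxyphenyl member lies lower in the gas phase and in the conductor-like model of acetonitrile.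

How often such an estimate holds was counted on some computed cases of the class; for further cases it may hold less often.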